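Take the step as drawn, `CC(C)O[C:1]1=[CH:4][C@:3](C)([C:2](C)=O)[CH:9]=[CH:5]1>>CC(C)O[C:1]1=[CH:5][C@@H:9]([C:2](C)=O)[C:3](C)=[CH:4]1`, and start with what sits on the reacting atoms. C1 carries the isopropoxy group through its oxygen. C3 carries a methyl group and an acetyl group, whose carbonyl carbon is C2, and its two ring neighbours are C4 and C9. C4 and C5 flank C1, and each bears one hydrogen. C9 bears one hydrogen as well and stands between C3 and C5.

What kind of ring do you see? It has five atoms, all carbon, and two double bonds, and one ring atom, C3, is saturated. In the reactant, the double bonds are C1-C4 and C9-C5, and the stereocentre is C3.

Now look at the right-hand side and ask what has changed place. The acetyl group stands on C9. C3 keeps its methyl group, and the isopropoxy group stays on C1. Does any hydrogen travel? No: C4, C5 and C9 each bear their one hydrogen on both sides of the arrow. C3 and C9 are direct neighbours, so the acetyl group crosses to the adjacent ring atom. C2-C3 breaks and C2-C9 forms in the same step.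

What happens to the double bonds? C3-C4 rises to a double bond, and so does C5-C1. C9-C5 drops to a single bond, and so does C1-C4. The product ring again has five carbons and two double bonds, and its stereocentre is C9, which now bears both the hydrogen and the acetyl group. The methyl group ends up on a doubly bonded ring carbon.

How high is the pass between these two rings?

Energies are electronic, at B3LYP-D3(BJ)/def2-SVP; the barrier is counted from the minimum at the reactant end of the path; each number in a solvent rests on single points at the gas-phase geometries and is set against the gas phase; 0.5 kcal/mol or less counts as about the same. For the passage of C2 from C3 to C9, the calculation finds a barrier of 18.4 kcal/mol in the gas phase. With the conductor-like model, acetonitrile raises the barrier by 1.0 kcal/mol; toluene raises it by 0.6 kcal/mol. With SMD, acetonitrile raises the barrier by 0.9 kcal/mol; toluene raises it by 0.4 kcal/mol: the second counts as about the same as in the gas phase. Which of the two continuum models is used, the conductor-like one or SMD, moves the barrier by no more than 0.5 kcal/mol for either solvent. Charges are IAO charges. The labelled atoms are the acetyl carbon C2 and the ring carbons C1, C3, C4, C5 and C9, where C2-C3 breaks, C2-C9 forms, C3-C4 and C5-C1 rise to double bonds, and C9-C5 and C1-C4 drop to single bonds. At the transition state the labelled atoms bear about as much charge, signs aside, as at the reactant end of the path. Take 100 steps computed alike whose labelled atoms bear about as much charge, signs aside, at the transition state: acetonitrile in the conductor-like model lowers the barrier in 46 of them, leaves it about the same in 36 and raises it in 18; this step is among the 18 with the higher barrier; in SMD acetonitrile raises this step's barrier.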